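`C=[C:4](C)/[N:9]=[C:7](/C)[CH:8]=O`

Notes to self on this step. C4 carries a methyl group and a methylene end and is bonded to N9. C7 carries a methyl group, is double-bonded to N9 and is bonded to C8, the aldehyde carbon. C8 also carries the carbonyl oxygen and one hydrogen.

The step as drawn: `C=[C:4](C)/[N:9]=[C:7](/C)[CH:8]=O>>C[C:7]#[N:9].C=[C:4](C)[CH:8]=O`. C4-C8 forms, C7-C8 breaks and C4-N9 breaks, and the drawn link between C7 and N9 goes from double to triple. The two products are `C[C:7]#[N:9]` and `C=[C:4](C)[CH:8]=O`. The reacting atoms C4, N9, C7 and C8 form a ring of four atoms at the transition state.

The forecaster reasoned that a four-centre shift like this had no favourable orbital pathway and would be intrinsically costly. It reasoned that the unsaturated atoms and the stable products would moderate that cost. The forecaster pictured C4 sliding from N9 toward C8 as the easiest motion. C4-N9 should lengthen first. C4-C8 should then begin to form with C7-C8 still largely intact. The forecaster argued that C7-C8 could only break once N9 had freed itself to make the triple bond. C4 should stand roughly midway between N9 and C8 at the transition state. That transition state should be central. The path should run in two stages through a single saddle. A migration stage should come first, and a late release of the nitrile should then come as C7-C8 breaks.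

Conventions for everything below: barriers are counted from the minimum at the reactant end of the path; unless something else is named they are given in electronic energy, in the gas phase, at B3LYP-D3(BJ)/def2-SVP. For the bonds, bond orders are Wiberg bond orders in the IAO basis.

The atom to watch on the way up is C4, with C8 and N9 as its two partners. 2% into the stretch of the path in which the bonds change, the electronic energy at B3LYP-D3(BJ)/def2-SVP in the gas phase stands at 21.3 kcal/mol above the minimum at the reactant end of the path; C4-C8 is 2.31 Å long (bond order 0.07), C7-C8 is 1.49 Å long (0.95), C4-N9 is 1.54 Å long (0.97).

Where does the transition state lie? The transition state comes at 51% of the stretch of the path in which the bonds change. The blind forecast that the transition state would be central holds: judged by how far the bond changes have come at the transition state, 48% on average (under 40% early, over 60% late), the transition state is central; the per cent of the stretch says where it lies on the way, which is another measure.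

How high is the saddle point? The calculation arrives at a barrier in electronic energy above the minimum at the reactant end of the path at ωB97M-V/def2-TZVP//B3LYP-D3(BJ)/def2-SVP in the gas phase that comes to 85.5 kcal/mol. The path's own profile has a barrier in electronic energy above the minimum at the reactant end of the path at B3LYP-D3(BJ)/def2-SVP in the gas phase that comes to 81.9 kcal/mol. The blind forecast of 50.0 kcal/mol for the barrier in electronic energy above the minimum at the reactant end of the path at B3LYP-D3(BJ)/def2-SVP in the gas phase lies 31.9 kcal/mol under the calculated value.

At C8, which bond moves sooner? Along the path C4-C8 changes before C7-C8. Along the stretch, C4-C8 reaches half of its change at 46% of the stretch of the path in which the bonds change, and C7-C8 reaches half of its change at 64% of that stretch.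

C4 has a second bond to check. C4-N9 reaches half of its change at 46% of that stretch. On the sequence at that atom, the blind forecast that C4-N9 would change before C4-C8 along the path stays open: the calculation does not settle it. The forecast that the path would run in two stages does not hold: along the path the bonds change in one stage.

The bond to read now is C7-C8. 76% into the stretch of the path in which the bonds change, the electronic energy at B3LYP-D3(BJ)/def2-SVP in the gas phase stands at 53.6 kcal/mol above the minimum at the reactant end of the path; C4-C8 is 1.57 Å long (bond order 0.93), C7-C8 is 1.88 Å long (0.27), C4-N9 is 2.16 Å long (0.08). The point at 76% of that stretch is not the path's end: its energy stands 59.8 kcal/mol above the minimum at the product end of the path. The step has a reaction energy in electronic energy between the minima at the two ends of the path at B3LYP-D3(BJ)/def2-SVP in the gas phase that comes to -6.2 kcal/mol.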